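How high is the barrier for this hydride shift? I turn to the drawing. `CC(=O)NC[C@H]1CN(c2ccc([C:1](CBr)=[O:3])cc2)C(=O)O1.[RuH2:4]<-1<-2(<-[C-]#[O+])<-[P](C)(CC[NH:5]1CC[P]2(C)C)C>>CC(=O)NC[C@H]1CN(c2ccc([C@H:1](CBr)[O-:3])cc2)C(=O)O1.[RuH+:4]<-1<-2(<-[C-]#[O+])<-[NH:5](CC[P]1(C)C)CC[P]2(C)C`. What happens here is the shift of a hydride from a pincer complex of ruthenium to a carbonyl group, as far as the ion pair. I begin at the metal, the source of the moving hydrogen. In the starting complex Ru4 carries carbon monoxide and an amine pincer with two dimethylphosphino arms. Ru4 also carries H4 and another hydride. N5 is the amine of the pincer, and it carries H5. The source of coordinates and energies is OrbMol v2, which is a neural network potential. Now the acceptor. C1 is a ketone carbon, bonded to O3, and it carries a bromomethyl group and a benzene ring. The para position of that ring holds the nitrogen of a cyclic carbamate, and I leave that far end alone. The two drawn molecules form a single complex at the start. By the drawing, C1-H4 forms, and Ru4-H4 breaks. In the end drawing, C1 is a new stereocentre with O3 as an alkoxide, and the ruthenium fragment is a cation.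

The forecaster saw the structures, the type of step, the method and a remark on the start, and no number. The forecaster reasoned that the hydride across the metal from H4 pushed hard on the Ru4-H4 bond, and that the phosphine arms and the amine kept H4 nucleophilic despite the carbon monoxide. It judged C1 activated by the inductive pull of the bromomethyl group, and it expected the para nitrogen to offset this only slightly, its electrons being largely tied up in the carbamate. It expected H5 to hydrogen-bond to O3 as the hydride moved, and it reasoned that in the gas phase only this contact could pay for the developing charge separation. It judged the ion pair reachable, though probably not strongly downhill, with the proton staying on N5. It took the energy zero to be the hydrogen-bonded encounter complex, and it therefore expected a low barrier, the intrinsic cost of moving H4 alone. It reasoned that a strong donor and an activated acceptor pointed to a somewhat early saddle point, with Ru4-H4 stretched only modestly and C1-H4 still long.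

Now I read what the calculation found, beginning with the moving hydrogen. At the saddle point C1-H4 reads 1.65 Å. On C1-H4 in the transition structure the forecaster offered 1.62 Å, which is 0.03 Å too short. I turn to its other partner. Ru4-H4 comes to 1.76 Å in the transition state. The guess for Ru4-H4 in the transition state, 1.82 Å, proved 0.06 Å too long. The angle Ru4-H4-C1 is 147° at the saddle point. Next I look at the contact on the other side of the pair. At the transition state O3···H5 stands at 1.76 Å, and at the saddle point N5-H5 stands at 1.03 Å. The angle N5-H5-O3 measures 162° at the transition state. I finish my picture with the remaining distances. O3-C1 is 1.25 Å in the transition state, and at the transition state Ru4-N5 reads 2.18 Å. I follow both hydrogens to the end. H5 stays on N5, and at the end it holds O3 in an ion pair, and its own move was not followed. The drawing leaves it out, but at the end H4 is still held by Ru4 as well. Bond lengths at the start and the end are left out, as too few were checked.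

Now I come back to my opening question. OrbMol v2 aims to copy ωB97M-V/def2-TZVPD, and a small network taught at that level on similar steps corrected its electronic energies. Zero-point energy is left out of the electronic energies, while a hydrogen moves in this step. Barriers are counted from the first minimum, as gas-phase electronic energy. The step climbs over a 4.2 kcal/mol barrier. Just one starting arrangement and conformer of the partners was followed. I set the forecast beside that figure. For the barrier the forecast came to 8.0 kcal/mol, 3.8 kcal/mol too high. Last, I compare the two minima. End minus start is -0.3 kcal/mol, too little to call one the lower.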